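Let us stand at the reactant end of the path, where every bond is as drawn, and put the whole step on the board: `Clc1cc[c:8]([N:1]=[N+:5]=[N-:4])[n:6]n1>>Clc1cc[c:8]2[n:1][n:5][n:4][n:6]2n1`. The step drawn here, read from left to right, is an azide-tetrazole ring closure.

We read the left-hand structure atom by atom. The six-membered ring holds four carbons and two adjacent nitrogens. C8 is one of those ring carbons, and N6 is the ring nitrogen bonded to it. The second ring nitrogen is bonded to N6 and to the ring carbon that bears the chlorine. C8 also carries a chain of three nitrogens: N1 is bonded to C8, N5 is the central atom, and N4 is the terminal atom. As drawn, N5 bears a formal positive charge and N4 a formal negative one.

Now we turn to the right-hand structure. Its drawing has no formal charges, and it has a five-membered ring fused to the six-membered ring. The chlorine stands where it stood. C8, N1, N5, N4 and N6 make up the new ring. N1 remains bonded to both C8 and N5 in the drawing, and N5 remains bonded to N4. One new bond is drawn, N6-N4, and no bond is drawn as broken. So the atoms to watch are N6 and N4: the ring nitrogen and the end of the chain.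

We need two conventions on the board. What follows is electronic energy at B3LYP-D3(BJ)/def2-SVP in the gas phase wherever nothing else is named, with each barrier counted from the minimum at the reactant end of the path. Bond orders are Wiberg bond orders in the IAO basis. The path runs in one stage.

How high is the barrier for this step? The calculation finds a 19.0 kcal/mol barrier in electronic energy above the minimum at the reactant end of the path at B3LYP-D3(BJ)/def2-SVP in the gas phase. Right beside it stands a 19.5 kcal/mol barrier in electronic energy above the minimum at the reactant end of the path at ωB97M-V/def2-TZVP//B3LYP-D3(BJ)/def2-SVP in the gas phase.

Where does the transition state lie? The transition state comes at 37% of the stretch of the path in which the bonds change.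

And how far has the bond change come at that saddle point? Judged by how far the bond change has come at the transition state, 29% (under 40% early, over 60% late), the transition state is early; the per cent of the stretch says where it lies on the way, which is another measure.

Our eyes stay on N6 and N4. 48% into the stretch of the path in which the bonds change, the electronic energy at B3LYP-D3(BJ)/def2-SVP in the gas phase stands at 18.5 kcal/mol above the minimum at the reactant end of the path; N6-N4 is 1.95 Å long (bond order 0.49).

Where in the stretch does N6-N4 reach the midpoint of its change? N6-N4 is half changed at 59% of the stretch of the path in which the bonds change.

Once more we look at N6 and N4, the ring nitrogen and the chain end. 99% into the stretch of the path in which the bonds change, the electronic energy at B3LYP-D3(BJ)/def2-SVP in the gas phase stands at 0.3 kcal/mol above the minimum at the reactant end of the path; N6-N4 is 1.41 Å long (bond order 1.13). At 99% of that stretch the path is not yet at its end: the energy there lies 4.3 kcal/mol above the minimum at the product end of the path. For the step as a whole, we have a -4.0 kcal/mol reaction energy in electronic energy between the minima at the two ends of the path at B3LYP-D3(BJ)/def2-SVP in the gas phase.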